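Let us put the two partners on the board, `CC[N-:9]/[N+:4](C)=[N:6]/C` and `C[C:1]#[C:2]Br`. We read the nitrogen chain along its length. N9 at one end bears an ethyl group and the formal negative charge. N4 in the middle bears a methyl group and the formal positive charge. N6 at the other end bears a methyl group of its own and is double-bonded to N4. Across from this chain we have a triple bond between two carbons. C1 bears a methyl group, and C2 bears the bromine atom.

Either nitrogen end can bond to either carbon, and that gives us a fork. We write path 1 as `CC[N-:9]/[N+:4](C)=[N:6]/C.C[C:1]#[C:2]Br>>CC[N:9]1[N:4](C)[N:6](C)[C:1](C)=[C:2]1Br`. Here N6-C1 forms and N9-C2 forms. The ring that we draw has five atoms, and its bromine stands on the carbon joined to the ethyl-bearing nitrogen. We write path 2 as `CC[N-:9]/[N+:4](C)=[N:6]/C.C[C:1]#[C:2]Br>>CC[N:9]1[N:4](C)[N:6](C)[C:2](Br)=[C:1]1C`. Here N6-C2 forms and N9-C1 forms. The five-membered ring as drawn holds the same atoms, now with the methyl-bearing carbon joined to N9 and the bromine-bearing carbon joined to N6. In both drawings the triple bond ends as the double bond of the ring, and the N4-N6 double bond ends as a single bond. The two products differ only in which carbon goes to which nitrogen end.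

What might one make of this from the structures alone? The forecaster reasoned that the formal negative charge would make N9 the most nucleophilic site of the chain, which is probably mistaken, since resonance shares that charge between the two similar ends, N9 and N6. The forecaster argued that the lone pairs of bromine would push density back into the triple bond. The forecaster mistakenly thought that this would enrich C2 and leave C1 as the carbon that a nucleophile prefers, whereas such lone-pair donation, taken alone, enriches the far carbon, C1. On those premises, the anionic N9 should pair with the methyl-bearing C1. The forecaster expected that path 2 would have the lower barrier.

What follows is electronic energy at ωB97M-V/def2-TZVP on geometries from B3LYP-D3(BJ)/def2-SVP in the gas phase wherever nothing else is named, with each barrier counted from the separated molecules. On the two barriers, the blind forecast that path 2 would have the lower barrier does not hold: the barrier in electronic energy above the separated molecules at ωB97M-V/def2-TZVP//B3LYP-D3(BJ)/def2-SVP in the gas phase on path 2, 17.3 kcal/mol, and that on path 1, 18.1 kcal/mol, are about the same.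

Now we walk each path to its saddle point and look at the new bonds. The bond orders are of Wiberg's kind, in the IAO basis and the charges are IAO charges, at B3LYP-D3(BJ)/def2-SVP. N6-C1 stands at 28% of its change in bond order at the transition state of path 1, and N9-C2 stands at 32% of its change in bond order. N9-C2 and N6-C1 are about equally far along at the transition state of path 1. We turn to the other pairing of atoms. N6-C2 stands at 30% of its change in bond order at the transition state of path 2, and N9-C1 stands at 30% of its change in bond order. N6-C2 and N9-C1 are about equally far along at the transition state of path 2. As for where the saddle points sit on the way to the ring, the transition state is early in both paths.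

What do we see when we set the two barriers side by side? The barrier in electronic energy above the separated molecules at ωB97M-V/def2-TZVP//B3LYP-D3(BJ)/def2-SVP in the gas phase of path 1 and that of path 2 lie 0.8 kcal/mol apart, which counts as about the same. Path 2 and path 1 lie too close to name a winner.

Next we look at the atoms themselves at the saddle points. At the nitrogen ends, the two paths are about the same in the charge on N6 and the charge on N9, all at the transition state. The two carbons are the atoms that change partners between the paths. For these carbons, path 1 shows -0.21 e on C2 at the transition state of path 1 and -0.05 e on C1. Path 2 shows -0.21 e on C2 at the transition state of path 2 and -0.05 e on C1.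

And what about the two ring products? The reaction energy in electronic energy between the separate, relaxed molecules of the two sides at ωB97M-V/def2-TZVP//B3LYP-D3(BJ)/def2-SVP in the gas phase on path 2, -59.3 kcal/mol, and that on path 1, -59.5 kcal/mol, are about the same. We close with one more pairing of the two barriers: the barrier in electronic energy above the separated molecules at B3LYP-D3(BJ)/def2-SVP in the gas phase on path 2, 12.7 kcal/mol, and that on path 1, 13.6 kcal/mol, are about the same.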